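The forecaster could see the two drawn structures, the list of bonds that change, and the method and medium; of the calculation's numbers it could see none. The reactant is `[H]/[O+:2]=[C-:4]/[C:1](=C)/[C:3](N)=N/C` and the product is `C=[C:1]=[C:4]([OH:2])/[C:3](N)=N/C`. In the reactant C4 carries a formal negative charge and is drawn with a double bond to O2, which carries a hydrogen and a formal positive charge. C4 is also bonded to C1. C1 bears a terminal methylene group through a double bond and holds C3, the carbon of the amidine group with its amino nitrogen and its methylated imine nitrogen. In the product C3 stands on C4, O2 is a plain hydroxyl oxygen, and C1 is the middle carbon of an allene. So C3-C4 forms and C3-C1 breaks, and the three carbons C1, C3 and C4 make up a ring of three atoms at the transition state.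

The forecaster reasoned that the reactant is a hydroxycarbene, and it reasoned that the step is a shift of a carbon substituent from C1 to the neighbouring carbene centre C4. Such shifts were expected to be quicker for hydrogen than for carbon groups. The forecaster argued that an unsaturated carbon with a conjugated system should migrate relatively well, because its density could interact with the vacant orbital on C4 while the old bond to C1 would still be partly intact. The forecaster thought that the oxygen lone pair would stabilise the carbene, so that C4 should be less electrophilic and the barrier should be pushed up. The amidine nitrogens were expected to tolerate the partial bonding at C3. From these considerations the forecaster concluded that the step would be neither easy nor hard. For the geometry the forecaster pictured C3 bridging C1 and C4 roughly symmetrically; the bond to C4 was expected to be somewhat the longer of the two. The transition state was expected to be central.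

The geometry comes next. For the new bond the calculation gives a C3-C4 distance of 1.77 Å at the transition state, on the way to a C3-C4 distance of 1.50 Å at the product end of the path. On this length: the blind forecast of 1.95 Å for C3-C4 at the transition state was 0.18 Å too long. The old bond starts from a C3-C1 distance of 1.50 Å at the reactant end of the path, and the calculation gives a C3-C1 distance of 1.69 Å at the transition state. On this length: the forecast of 1.85 Å for C3-C1 was 0.16 Å too long. The saddle point has a single imaginary frequency of 492i cm-1, and in that motion C3-C4 makes up 69% of the stretching of the two forming and breaking bonds in the imaginary mode.

How far the bonding has changed is a separate question. Here by bond order is meant the Wiberg bond order in the IAO basis, by charge the IAO charge, at B3LYP-D3(BJ)/def2-SVP. The calculation gives a C3-C4 bond order of 0.50 at the transition state and a C3-C1 bond order of 0.61. For the two bonds that remain in the ring or next to it, it gives a C4-C1 bond order of 1.39 and a C4-O2 bond order of 1.18. According to the calculation, the two forming and breaking bonds have made 44% of their change in bond order on average, and along the path the bonds change in one stage. On the position of the saddle point: the blind forecast that the transition state would be central holds: the saddle point is central.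

The energies remain. In what follows, energies are given in electronic energy at ωB97M-V/def2-TZVP//B3LYP-D3(BJ)/def2-SVP in the gas phase, unless something else is named, and a barrier is counted from the minimum at the reactant end of the path. For the whole step the calculation gives a -35.2 kcal/mol reaction energy in electronic energy between the minima at the two ends of the path at ωB97M-V/def2-TZVP//B3LYP-D3(BJ)/def2-SVP in the gas phase. For the climb to the three-membered saddle point it gives a barrier in electronic energy above the minimum at the reactant end of the path at ωB97M-V/def2-TZVP//B3LYP-D3(BJ)/def2-SVP in the gas phase that comes to 31.6 kcal/mol. On the barrier: the blind forecast of 24.0 kcal/mol for the barrier in electronic energy above the minimum at the reactant end of the path at ωB97M-V/def2-TZVP//B3LYP-D3(BJ)/def2-SVP in the gas phase was 7.6 kcal/mol too low.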